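`CC(=O)O/[CH:1]=[CH:7]/[CH2:8][O:9][CH:6]=[CH2:5]`

One bond has to be made, C5-C1, and one has to be given up, O9-C8. Around them the double bonds move over: C6-O9 rises to a double bond, C8-C7 rises to a double bond, C5-C6 drops to a single bond and C7-C1 drops to a single bond. The starting material is `CC(=O)O/[CH:1]=[CH:7]/[CH2:8][O:9][CH:6]=[CH2:5]`, an open chain in which the vinyl group C6, C5 hangs on O9, and O9 is tied through the methylene C8 to the alkene C7, C1. C1 carries the acetate. The product is `CC(=O)O[C@H:1]([CH2:5][CH:6]=[O:9])[CH:7]=[CH2:8]`: C1 is now a stereocentre holding the acetate, a new vinyl group made of C7 and C8, and a methylene C5 that leads to the aldehyde at C6 and O9. Everything happens within one molecule and in the same step.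

At the saddle point the reacting atoms form a ring of six atoms, and its shape is a chair. The saddle point and the minima on both sides were optimised at B3LYP-D3(BJ)/def2-SVP in the gas phase; each further level named below is a single point on those structures.

As somebody who plans routes and reads papers, I want to know what a quoted barrier for this step is worth. How high is it? And what becomes of the figure when the energy is taken again at another level? A word on bookkeeping comes ahead of any energy: barriers are counted from the reactant at its lowest located minimum; unless something else is named they are given in electronic energy, in the gas phase, at B3LYP-D3(BJ)/def2-SVP.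

The shifts come ahead of the barriers, and B3LYP with the other basis set is the place to start: in electronic energy in the gas phase, the change from B3LYP-D3(BJ)/def2-SVP to B3LYP/6-31G(d)//B3LYP-D3(BJ)/def2-SVP raises the barrier, counted from the reactant at its lowest located minimum, by 2.3 kcal/mol (this shift includes the effect of dropping the dispersion correction). Next in line is the other functional with its own basis set: in electronic energy in the gas phase, the change from B3LYP-D3(BJ)/def2-SVP to M06-2X/def2-TZVP//B3LYP-D3(BJ)/def2-SVP raises the barrier, counted from the reactant at its lowest located minimum, by 6.6 kcal/mol.

Now the heights themselves, in the same order of levels: with the saddle point and the minima on both sides kept as optimised at B3LYP-D3(BJ)/def2-SVP, the barrier in electronic energy above the reactant at its lowest located minimum in the gas phase comes to 27.0 kcal/mol at B3LYP-D3(BJ)/def2-SVP, 29.4 kcal/mol at B3LYP/6-31G(d) and 33.6 kcal/mol at M06-2X/def2-TZVP.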